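`Fc1cc(F)cc([C:3]#[N+:8][CH-:6][C:4]2=[C:10]([CH3:1])CCC2)c1`

One bond has to be made here, H1-C3, and one has to be broken, H1-C1. The hydrogen H1 is bonded to C1 in the reactant and to C3 in the product. The reaction as drawn is `Fc1cc(F)cc([C:3]#[N+:8][CH-:6][C:4]2=[C:10]([CH3:1])CCC2)c1>>Fc1cc(F)cc(/[CH:3]=[N:8]/[CH:6]=[C:4]2/CCC[C:10]2=[CH2:1])c1`. As drawn, from left to right, this step is a [1,6] shift of hydrogen from a methyl group, cis to the dipole on the far carbon of the vinyl group, to the nitrile carbon of a C-vinyl nitrile ylide, giving a 2-azatriene.

The drawing shows what lies between the two carbons. C1 is the methyl carbon on C10, and C10 belongs to a five-membered ring, in which it is doubly bonded to C4. C4 carries C6, which bears the formal negative charge. C6 is joined to N8, which bears the formal positive charge, and N8 is triply bonded to C3. The chain from C1 through C10, C4, C6 and N8 to C3 holds six atoms. The aryl ring with its two fluorine atoms stands on C3 on both sides of the arrow. In the product as drawn, both formal charges are gone. C1-C10 rises to a double bond, C4-C6 rises to a double bond, C10-C4 drops to a single bond, and C3-N8 drops from a triple to a double bond.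

What stays open is how the path runs from C1 to C3. Two conventions come in for that. Unless something else is named, an energy here is an electronic energy at B3LYP-D3(BJ)/def2-SVP in the gas phase and a barrier is counted from the minimum at the reactant end of the path. By bond order is meant the Wiberg bond order in the IAO basis, by charge the IAO charge.

The bonds to watch are the two at H1. How do H1-C3 and H1-C1 stand on the way up? Once 49% of the stretch of the path in which the bonds change lies behind, the electronic energy at B3LYP-D3(BJ)/def2-SVP in the gas phase has come to 9.7 kcal/mol above the minimum at the reactant end of the path; H1-C3 measures 1.66 Å (bond order 0.18), H1-C1 measures 1.16 Å (0.76).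

Somewhere on this path stands the transition state, with H1 between C1 and C3. Where does it lie? The transition state lies at 62% of the stretch of the path in which the bonds change. The path runs in one stage.

How high does the transition state stand? The climb comes out as a barrier of 11.6 kcal/mol in electronic energy above the minimum at the reactant end of the path at B3LYP-D3(BJ)/def2-SVP in the gas phase, next to a barrier of 15.0 kcal/mol in electronic energy above the minimum at the reactant end of the path at ωB97M-V/def2-TZVP//B3LYP-D3(BJ)/def2-SVP in the gas phase.

How far have the bond changes come at that point? Judged by how far the bond changes have come at the transition state, 43% on average (under 40% early, over 60% late), the transition state is central; the per cent of the stretch says where it lies on the way, which is another measure.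

The atoms to look at on the descent are again C1, H1 and C3. What do H1-C3 and H1-C1 show there? Once 74% of the stretch of the path in which the bonds change lies behind, the electronic energy at B3LYP-D3(BJ)/def2-SVP in the gas phase has come to 5.6 kcal/mol above the minimum at the reactant end of the path; H1-C3 measures 1.17 Å (bond order 0.72), H1-C1 measures 1.60 Å (0.20). From the point at 74% of that stretch the energy has 24.5 kcal/mol yet to fall to the minimum at the product end of the path. The step as a whole carries a reaction energy of -18.9 kcal/mol in electronic energy between the minima at the two ends of the path at B3LYP-D3(BJ)/def2-SVP in the gas phase.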